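`COC(OC)[C:5](=O)[C:9]1(C)[CH:2]=[CH:6][CH:1]=[CH:8]1`

The reactant is built on a five-membered carbon ring. Ring carbon C9 bears two groups: a methyl group and the carbonyl carbon C5, which in turn carries a dimethoxymethyl group. C9 is the one ring carbon with no hydrogen, and its ring neighbours are C2 and C8. C2 is double-bonded to C6, and C8 is double-bonded to C1. The reaction as drawn is `COC(OC)[C:5](=O)[C:9]1(C)[CH:2]=[CH:6][CH:1]=[CH:8]1>>COC(OC)[C:5](=O)[C@H:2]1[C:9](C)=[CH:8][CH:1]=[CH:6]1`. The step drawn here, read from left to right, is a [1,5]-sigmatropic shift of an acyl group around a cyclopentadiene ring.

C5-C9 breaks and C5-C2 forms in the same step. Around the ring, C9-C8 and C6-C1 each rise to a double bond, while C2-C6 and C1-C8 each drop to a single bond. C2 now carries a hydrogen and the acyl group, and C9 keeps its methyl group.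

The forecaster reasoned that with both changes at the migrating carbon C5 the path would run in a single stage through one transition state. It pictured C5 bridging C9 and C2 at that transition state, and it concluded that the two bonds would change together. The transition state should then lie central between the two ends. The forecaster thought that the carbonyl pi orbital would engage the diene terminus while the old bond was still partly intact, and it expected an acyl group to migrate more easily than a simple alkyl group.

The path itself can now be followed. What follows is electronic energy at B3LYP-D3(BJ)/def2-SVP in the gas phase, with each barrier counted from the minimum at the reactant end of the path, wherever nothing else is named. In addition, by bond order is meant the Wiberg bond order in the IAO basis. For C5 and the ring carbons C2 and C9, once 23% of the stretch of the path in which the bonds change lies behind, the electronic energy at B3LYP-D3(BJ)/def2-SVP in the gas phase has come to 10.4 kcal/mol above the minimum at the reactant end of the path; C5-C2 measures 2.14 Å (bond order 0.13), C5-C9 measures 1.63 Å (0.80).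

Where does the transition state lie? 48% of the stretch of the path in which the bonds change lies before the transition state. On position, the blind forecast that the transition state would be central holds: judged by how far the bond changes have come at the transition state, 49% on average (under 40% early, over 60% late), the transition state is central; the per cent of the stretch says where it lies on the way, which is another measure.

How high is the transition state? The calculation arrives at a barrier that comes to 21.9 kcal/mol in electronic energy above the minimum at the reactant end of the path at ωB97M-V/def2-TZVP//B3LYP-D3(BJ)/def2-SVP in the gas phase. Beside it stands a barrier that comes to 19.7 kcal/mol in electronic energy above the minimum at the reactant end of the path at B3LYP-D3(BJ)/def2-SVP in the gas phase. The blind forecast of 23.0 kcal/mol for the barrier in electronic energy above the minimum at the reactant end of the path at B3LYP-D3(BJ)/def2-SVP in the gas phase proved 3.3 kcal/mol too high.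

How do the changes in C5-C2 and C5-C9 run along the path? C5-C2 reaches half of its change at 50% of the stretch of the path in which the bonds change, and C5-C9 reaches half of its change at 47% of that stretch. The blind forecast that the two bonds would change together along the path is left without a verdict here. The forecast that the path would run in one stage holds: along the path the bonds change in one stage.

Returning to C5 with its ring partners C2 and C9, once 98% of the stretch of the path in which the bonds change lies behind, the electronic energy at B3LYP-D3(BJ)/def2-SVP in the gas phase has come to 3.8 kcal/mol above the minimum at the reactant end of the path; C5-C2 measures 1.56 Å (bond order 0.89), C5-C9 measures 2.27 Å (0.07). At 98% of that stretch the path is not yet at its end: the energy there lies 7.0 kcal/mol above the minimum at the product end of the path. The calculation gives a reaction energy of -3.2 kcal/mol in electronic energy between the minima at the two ends of the path at B3LYP-D3(BJ)/def2-SVP in the gas phase.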